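Look first at what sits on the reacting atoms. In `CC[C:7](C)=[N+:4]=[N-:9]` the carbon C7 carries an ethyl and a methyl group and is joined through N4 to the terminal nitrogen N9. In `N#CC[CH:2]=[CH2:5]` the end carbon C5 bears only hydrogens, while C2 carries a cyanomethyl group, with a methylene between the double bond and the cyano group. What has to happen? C7-C5 forms and N9-C2 forms, and the product `CC[C@@:7]1(C)[N:4]=[N:9][C@H:2](CC#N)[CH2:5]1` holds a ring of five atoms as drawn.

How high would you put the climb from the structures alone? The forecaster reasoned that the two alkyl groups make C7 strongly nucleophilic and that the overlap geometry is easily reached. It thought that the same two groups get in the way at C7, and it judged the cyanomethyl group to act on the alkene only weakly. The barrier should therefore lie a bit above that of an unsubstituted diazo carbon. For the reaction energy, the forecaster argued that two pi bonds are traded for two sigma bonds and that a high-energy diazo group becomes a stable azo linkage. It expected that gain to be somewhat tempered by lost alkyl stabilisation of C7.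

Now you need a convention: unless something else is named, an energy here is an electronic energy at ωB97M-V/def2-TZVP on geometries from B3LYP-D3(BJ)/def2-SVP in the gas phase, and a barrier is counted from the separated molecules. For this saddle point the calculation finds a barrier of 8.4 kcal/mol in electronic energy above the separated molecules at ωB97M-V/def2-TZVP//B3LYP-D3(BJ)/def2-SVP in the gas phase. On the height of the climb, the blind forecast of 17.5 kcal/mol for the barrier in electronic energy above the separated molecules at ωB97M-V/def2-TZVP//B3LYP-D3(BJ)/def2-SVP in the gas phase lies 9.1 kcal/mol over the calculated value. The product side comes out with a reaction energy of -45.2 kcal/mol in electronic energy between the separate, relaxed molecules of the two sides at ωB97M-V/def2-TZVP//B3LYP-D3(BJ)/def2-SVP in the gas phase. The blind forecast of -34.0 kcal/mol for the reaction energy in electronic energy between the separate, relaxed molecules of the two sides at ωB97M-V/def2-TZVP//B3LYP-D3(BJ)/def2-SVP in the gas phase lies 11.2 kcal/mol over the calculated value.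

Is that one barrier the whole story? Change the kind of energy, one kind at a time. Zero-point energy is the vibrational energy that a molecule keeps even in its lowest vibrational state. With it included you get a barrier of 10.0 kcal/mol in electronic energy with zero-point energy above the separated molecules at ωB97M-V/def2-TZVP//B3LYP-D3(BJ)/def2-SVP in the gas phase. Next in line stands a barrier of 9.1 kcal/mol in enthalpy above the separated molecules at ωB97M-V/def2-TZVP//B3LYP-D3(BJ)/def2-SVP in the gas phase. The free energy brings a barrier of 23.5 kcal/mol in free energy (harmonic, 1 atm) above the separated molecules at ωB97M-V/def2-TZVP//B3LYP-D3(BJ)/def2-SVP in the gas phase. Treat the low modes differently and you read a barrier of 23.9 kcal/mol in free energy (low modes after Grimme, 1 atm) above the separated molecules at ωB97M-V/def2-TZVP//B3LYP-D3(BJ)/def2-SVP in the gas phase. Change the standard state as well and you have a barrier of 22.0 kcal/mol in free energy (low modes after Grimme, 1 M) above the separated molecules at ωB97M-V/def2-TZVP//B3LYP-D3(BJ)/def2-SVP in the gas phase.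

From where else can you count? The two partners form a complex on their way to the saddle point, and from there the same saddle point means a barrier of 14.0 kcal/mol in electronic energy above the complex of the two partners at ωB97M-V/def2-TZVP//B3LYP-D3(BJ)/def2-SVP in the gas phase. At the level of the geometries, counted from the complex of the two partners the barrier in electronic energy at B3LYP-D3(BJ)/def2-SVP in the gas phase is 7.5 kcal/mol higher than counted from the separated molecules. The depth of the complex is no sharp number here: in a double-zeta basis close partners borrow each other's basis functions, and that lowers both the complex and the transition state by a few kcal/mol against the separated molecules.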